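In `C[c:7]1o[c:4](C)[cH:9][cH:2]1` a methyl group sits on C7 and another on C4, these two carbons flank the ring oxygen, and C2 and C9 each carry one hydrogen. In `c1coc(C[CH:3]=[O:5])c1` the carbonyl carbon C3 carries one hydrogen and a furylmethyl group, and O5 is the carbonyl oxygen. The two molecules combine to `C[C@@:7]12O[C@@:4](C)([CH:9]=[CH:2]1)[O:5][C@@H:3]2Cc1ccco1`, in which C4 bears the old ring oxygen and O5 while C7 bears C3. The step drawn here, read from left to right, is a hetero-Diels-Alder reaction of a diene with a heterodienophile. The new bonds are C7-C3 and C4-O5, C3-O5 drops to a single bond, and C2-C9 gains double-bond character. The reacting atoms form a ring of six atoms at the transition state, which is exo.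

The forecaster expected the strong, unactivated carbonyl pi bond to raise the barrier. It reasoned that the furan ring would also have to give up its delocalisation, and the electron-rich diene should moderate the cost somewhat. The forecaster reasoned that one carbon-carbon and one carbon-oxygen bond would be gained at the price of a carbon-oxygen pi bond and that delocalisation. It expected the bridged bicycle to take back part of the gain, and the step should still release energy.

These expectations now need a scale. What follows is electronic energy at ωB97M-V/def2-TZVP on geometries from B3LYP-D3(BJ)/def2-SVP in the gas phase, with each barrier counted from the separated molecules, wherever nothing else is named. The calculation finds a 21.3 kcal/mol barrier above the separated molecules, in electronic energy at ωB97M-V/def2-TZVP//B3LYP-D3(BJ)/def2-SVP in the gas phase. The blind forecast of 29.0 kcal/mol for the barrier in electronic energy above the separated molecules at ωB97M-V/def2-TZVP//B3LYP-D3(BJ)/def2-SVP in the gas phase came out 7.7 kcal/mol too high.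

A barrier also depends on its zero. The two partners form a complex at the reactant end of the path. That zero brings a 27.1 kcal/mol barrier above the complex of the two partners, in electronic energy at ωB97M-V/def2-TZVP//B3LYP-D3(BJ)/def2-SVP in the gas phase. The two zeros lie apart at the level of the geometries as well. Counted from the complex of the two partners the barrier in electronic energy at B3LYP-D3(BJ)/def2-SVP in the gas phase is 7.7 kcal/mol higher than counted from the separated molecules. The depth of the complex is no sharp number here: in a double-zeta basis close partners borrow each other's basis functions, and that lowers both the complex and the transition state by a few kcal/mol against the separated molecules.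

The next variation keeps the structures fixed and changes the level. Level after level on the same structures (the saddle point and the minima on both sides, from B3LYP-D3(BJ)/def2-SVP), the barrier in electronic energy above the separated molecules in the gas phase reads 20.4 kcal/mol at B3LYP-D3(BJ)/def2-SVP, 23.1 kcal/mol at M06-2X/def2-TZVP, 22.5 kcal/mol at ωB97X-D/6-311+G(d,p) and 21.3 kcal/mol at ωB97M-V/def2-TZVP. Going from B3LYP-D3(BJ)/def2-SVP to M06-2X/def2-TZVP//B3LYP-D3(BJ)/def2-SVP, in electronic energy in the gas phase, raises the barrier, counted from the separated molecules, by 2.7 kcal/mol, and going from B3LYP-D3(BJ)/def2-SVP to ωB97X-D/6-311+G(d,p)//B3LYP-D3(BJ)/def2-SVP, in electronic energy in the gas phase, raises the barrier, counted from the separated molecules, by 2.1 kcal/mol.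

The last question is where the step leads. The step ends with a reaction energy that comes to -3.2 kcal/mol between the separate, relaxed molecules of the two sides, in electronic energy at ωB97M-V/def2-TZVP//B3LYP-D3(BJ)/def2-SVP in the gas phase. As to that end point, the blind forecast of -10.0 kcal/mol for the reaction energy in electronic energy between the separate, relaxed molecules of the two sides at ωB97M-V/def2-TZVP//B3LYP-D3(BJ)/def2-SVP in the gas phase came out 6.8 kcal/mol too low. The path itself has a reaction energy that comes to 3.2 kcal/mol between the minima at the two ends of the path, in electronic energy at ωB97M-V/def2-TZVP//B3LYP-D3(BJ)/def2-SVP in the gas phase. The geometry's own level gives a reaction energy that comes to 10.7 kcal/mol between the minima at the two ends of the path, in electronic energy at B3LYP-D3(BJ)/def2-SVP in the gas phase.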